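The reactant end of the path holds two partners, and the step as drawn is `C/[N+:3]([CH2-:9])=[CH:4]/[C:7](C)=O.C/[CH:2]=[CH:8]/[N+](=O)[O-]>>C[N:3]1[CH2:9][C@H:2](C)[C@@H:8]([N+](=O)[O-])[C@@H:4]1[C:7](C)=O`. As drawn, from left to right, this step is a 1,3-dipolar cycloaddition of an azomethine ylide to an alkene.

In the ylide, N3 carries a formal positive charge and three carbons: a methyl group, the methylene end C9 with its formal negative charge, and C4, which a double bond joins to N3. C4 also bears one hydrogen and the acetyl group, whose carbonyl carbon is C7. In the alkene, a double bond joins C2 to C8; C2 bears a methyl group and C8 bears the nitro group. Reading across the arrow, C9 is bonded to C2 on the right-hand side, and C4 to C8. Two bonds form, C9-C2 and C4-C8. The product as drawn holds a five-membered ring. Its ring atoms are N3, C9, C2, C8 and C4, with a methyl group on N3, a methyl group on C2, the nitro group on C8 and the acetyl group on C4. As drawn, C8-C2 and N3-C4 each drop to a single bond.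

Energies are given in electronic energy at B3LYP-D3(BJ)/def2-SVP in the gas phase and a barrier is counted from the complex of the two partners, unless something else is named. In addition, by bond order is meant the Wiberg bond order in the IAO basis, by charge the IAO charge. The atoms to watch along the path are C4 with C8, and C9 with C2. At 2% of the stretch of the path in which the bonds change, the electronic energy at B3LYP-D3(BJ)/def2-SVP in the gas phase is 1.9 kcal/mol above the complex of the two partners, with C4-C8 at 2.83 Å (bond order 0.05), C9-C2 at 2.65 Å (0.11).

Where does the transition state lie? The transition state is reached at 28% of the stretch of the path in which the bonds change. Judged by how far the bond changes have come at the transition state, 23% on average (under 40% early, over 60% late), the transition state is early; the per cent of the stretch says where it lies on the way, which is another measure. How high does it stand? The path shows a barrier that comes to 4.4 kcal/mol in electronic energy above the complex of the two partners at B3LYP-D3(BJ)/def2-SVP in the gas phase. Beside it stands a barrier that comes to 7.0 kcal/mol in electronic energy above the complex of the two partners at ωB97M-V/def2-TZVP//B3LYP-D3(BJ)/def2-SVP in the gas phase. The shape of this transition state is endo: the reference group, nitro, points to the side of the dipole's middle atom. It is also s-cis: the oxygen of the non-reacting carbonyl group on C4 stands on the same side of its bond to C4 as the double bond from C4 to N3. The pairs C4 with C8 and C9 with C2 are the next thing to look at. At 28% of the stretch of the path in which the bonds change, the electronic energy at B3LYP-D3(BJ)/def2-SVP in the gas phase is 4.4 kcal/mol above the complex of the two partners, with C4-C8 at 2.64 Å (bond order 0.13), C9-C2 at 2.22 Å (0.35). The path goes on beyond the point at 28% of that stretch: the energy there is still 38.3 kcal/mol above the minimum at the product end of the path. The calculation gives a -33.9 kcal/mol reaction energy in electronic energy between the minima at the two ends of the path at B3LYP-D3(BJ)/def2-SVP in the gas phase.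

Which of the two new bonds has come further at the transition state? At the transition state, C4-C8 is less advanced than C9-C2. Do the two bonds change together or one after the other? Along the path C9-C2 changes before C4-C8. In numbers, C9-C2 is half changed at 36% of the stretch of the path in which the bonds change, and C4-C8 is half changed at 73% of that stretch. Along the path the bonds change in one stage. For steps of this kind the more reliable ωB97M-V/def2-TZVP puts the reaction energy about 9 kcal/mol lower than B3LYP-D3(BJ)/def2-SVP does, which would make it about -43 kcal/mol for this step.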